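`C/[C:7](C1OCCO1)=[S+:2]\[O-:4].C[C:3]#[C:9]Br`

Notes to self on one position: the group on C7. Tried there are methoxymethyl, cyclopropyl, ethyl, propyl, acetoxymethyl, isopropyl and a ring group with two oxygens (`C/[C:7](=[S+:2]\[O-:4])C1OCCO1`), each alongside a methyl that stays on C7 throughout. The methoxymethyl case as the template: `COC/[C:7](C)=[S+:2]/[O-:4].C[C:3]#[C:9]Br>>COC[C@@:7]1(C)[S:2][O:4][C:3](C)=[C:9]1Br`. The partner is `C[C:3]#[C:9]Br` in all seven, with its methyl on C3 and its bromine on C9.

What they share: C7 is double-bonded to S2, which carries the positive charge, and S2 holds O4, which carries the negative one. Two bonds form, C7-C9 and O4-C3. C7-S2 drops to a single bond, and C9-C3 drops to a double bond. At the transition state the reacting atoms C7, S2, O4, C3 and C9 form a ring of five atoms in every member, and the product `COC[C@@]1(C)SOC(C)=C1Br` keeps that ring.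

What differs sits directly on C7, one end of the new bond C7-C9. Sorting by the atom attached to C7: methoxymethyl, ethyl, propyl and acetoxymethyl put a methylene there, while cyclopropyl, isopropyl and the two-oxygen ring group put a carbon with one hydrogen. A second cut goes by oxygen. Methoxymethyl and acetoxymethyl have an oxygen on that methylene, and the two-oxygen ring group has two on the attached carbon. Ethyl, propyl, isopropyl and cyclopropyl hold carbon and hydrogen alone.

Open questions: how high is each barrier, do these groupings show up in it, and which other quantity moves along with it?

Now the energies: energies are given in electronic energy at ωB97M-V/def2-TZVP//B3LYP-D3(BJ)/def2-SVP in the gas phase, unless something else is named, and a barrier is counted from the separated molecules. Setting the methoxymethyl and cyclopropyl groups side by side, the barrier in electronic energy above the separated molecules at ωB97M-V/def2-TZVP//B3LYP-D3(BJ)/def2-SVP in the gas phase for the methoxymethyl member, 22.2 kcal/mol, and that for the cyclopropyl member, 21.9 kcal/mol, are about the same. Next, the two plain chains: the barrier in electronic energy above the separated molecules at ωB97M-V/def2-TZVP//B3LYP-D3(BJ)/def2-SVP in the gas phase for the ethyl member, 22.2 kcal/mol, and that for the propyl member, 22.5 kcal/mol, are about the same. For the two-oxygen ring group and acetoxymethyl, the barrier in electronic energy above the separated molecules at ωB97M-V/def2-TZVP//B3LYP-D3(BJ)/def2-SVP in the gas phase for the 1,3-dioxolan-2-yl member, 23.1 kcal/mol, and that for the acetoxymethyl member, 22.2 kcal/mol, are about the same. The isopropyl case has a barrier for the isopropyl member of 23.0 kcal/mol in electronic energy above the separated molecules at ωB97M-V/def2-TZVP//B3LYP-D3(BJ)/def2-SVP in the gas phase. The seven barriers span a range of 1.2 kcal/mol between the lowest and the highest value of the barrier in electronic energy above the separated molecules at ωB97M-V/def2-TZVP//B3LYP-D3(BJ)/def2-SVP in the gas phase in the series.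

Does the reaction energy go along with the barrier here? With two oxygens on the attached carbon, the calculation has a reaction energy for the 1,3-dioxolan-2-yl member of -59.0 kcal/mol in electronic energy between the separate, relaxed molecules of the two sides at ωB97M-V/def2-TZVP//B3LYP-D3(BJ)/def2-SVP in the gas phase. The ester-bearing group comes with a reaction energy for the acetoxymethyl member of -56.9 kcal/mol in electronic energy between the separate, relaxed molecules of the two sides at ωB97M-V/def2-TZVP//B3LYP-D3(BJ)/def2-SVP in the gas phase. On the branched side stands a reaction energy for the isopropyl member of -55.6 kcal/mol in electronic energy between the separate, relaxed molecules of the two sides at ωB97M-V/def2-TZVP//B3LYP-D3(BJ)/def2-SVP in the gas phase. The propyl chain comes with a reaction energy for the propyl member of -55.4 kcal/mol in electronic energy between the separate, relaxed molecules of the two sides at ωB97M-V/def2-TZVP//B3LYP-D3(BJ)/def2-SVP in the gas phase. Across the series the barrier in electronic energy above the separated molecules at ωB97M-V/def2-TZVP//B3LYP-D3(BJ)/def2-SVP in the gas phase shows no usable straight-line relation with the reaction energy in electronic energy between the separate, relaxed molecules of the two sides at ωB97M-V/def2-TZVP//B3LYP-D3(BJ)/def2-SVP in the gas phase.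

Now the saddle point itself: how far have C7-C9 and O4-C3 come? Bond orders are Wiberg bond orders in the IAO basis, at B3LYP-D3(BJ)/def2-SVP. The transition state is early in all seven members. The optimised structure with the two-oxygen group has 2.28 Å for C7-C9 and 2.18 Å for O4-C3 at the transition state of the 1,3-dioxolan-2-yl member. In that same structure, C7-C9 has covered 31% of the way to its product bond order, and O4-C3 has covered 26% of the way to its product bond order. Over to the three-membered ring on C7, with 2.33 Å for C7-C9 and 2.16 Å for O4-C3 at the transition state of the cyclopropyl member. There, C7-C9 has covered 28% of the way to its product bond order, and O4-C3 has covered 26% of the way to its product bond order.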